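The bonds to be made in `[N-:2]=[N+:6]=[O:8].COc1cccc(C[C:5]#[CH:7])c1>>COc1cccc(C[c:5]2[o:8][n:6][n:2][cH:7]2)c1` are O8-C5 and N2-C7. The step drawn here, read from left to right, is a 1,3-dipolar cycloaddition of nitrous oxide to an alkyne. Nitrous oxide is drawn as a chain of three atoms: N2 at one end with the formal negative charge, N6 in the middle with the formal positive charge, and O8 at the other end, joined by the two double bonds N6-N2 and O8-N6. The alkyne is terminal, with a triple bond between C5 and C7. C7 carries one hydrogen, and C5 carries a methylene group that links it to a benzene ring, on which a methoxy group stands meta to that methylene. The product holds a new five-membered ring of O8, N6, N2, C7 and C5, and the formal charges on N2 and N6 are gone; C5 now bears O8 and the methylene group, and C7 bears N2 and its hydrogen. O8-N6 drops to a single bond, and C5-C7 drops from a triple to a double bond. On geometries from B3LYP-D3(BJ)/def2-SVP throughout: electronic energies in the gas phase, with barriers from the separated molecules. This step's barrier is 31.3 kcal/mol at M06-2X/def2-TZVP and 28.1 kcal/mol at ωB97M-V/def2-TZVP: it moves by -3.2 kcal/mol. The moves of 119 steps computed alike in its class have the median -3.2 kcal/mol; eight of ten of those steps lie between -3.5 kcal/mol and -3.0 kcal/mol: this step lies inside that span. The barrier at ωB97M-V/def2-TZVP of a next step computed alike is estimated by its barrier at M06-2X/def2-TZVP with the class's median added, give or take 0.3 kcal/mol: eight of ten or more of the counted steps lay inside. With nothing added this step's barriers at M06-2X/def2-TZVP and at ωB97M-V/def2-TZVP lie 3.2 kcal/mol apart; after the median is added the sum, 28.1 kcal/mol, stands 0.0 kcal/mol away, within the allowance. This step is one of the 119 steps counted.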